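The (methoxycarbonyl)methyl member, `[CH3:9][OH:6].COC(=O)C[N:2]=[CH2:7]>>[CH2:9]=[O:6].COC(=O)C[NH:2][CH3:7]`, and the 2-fluorophenyl member, `[CH3:9][OH:6].Fc1ccccc1[N:2]=[CH2:7]>>[CH2:9]=[O:6].Fc1ccccc1[NH:2][CH3:7]`. Each of the two reactions drawn here, read from left to right, is an uncatalysed transfer of two hydrogens from an alcohol to an imine.

Same in both: the alcohol is methanol, `[CH3:9][OH:6]`, with H9 on its carbon C9 and H6 on its oxygen O6. Also the same: the imine end, a methylene carbon C7 double-bonded to N2. Two bonds form and two break, the same ones in each reaction. H9-C7 forms and H9-C9 breaks, which hands H9 from the methanol carbon to the imine carbon. H6-N2 forms and O6-H6 breaks, which hands H6 from oxygen to nitrogen. C9-O6 rises to a double bond and C7-N2 drops to a single bond.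

The one change is the group on N2, an atom that takes up a new bond. In the (methoxycarbonyl)methyl member, `COC(=O)C[N:2]=[CH2:7]`, N2 carries a methylene carbon, and that carbon carries a methyl ester. In the 2-fluorophenyl member, `Fc1ccccc1[N:2]=[CH2:7]`, N2 is bonded straight to a benzene ring carbon, and fluorine stands on the ring carbon next to that one.

Both reactions give formaldehyde, `C=O`, and a secondary amine with C7 as a methyl group on N2: `CNCC(=O)OC` for the (methoxycarbonyl)methyl member and `CNc1ccccc1F` for the 2-fluorophenyl member.

One set of geometries, from B3LYP-D3(BJ)/def2-SVP, serves both levels; two barriers that lie 1.0 kcal/mol or less apart count as too close to call; for either member a barrier is the height above the separated molecules; electronic energy and the gas phase apply to every barrier here. For the (methoxycarbonyl)methyl member the barrier at B3LYP-D3(BJ)/def2-SVP is 15.2 kcal/mol, for the 2-fluorophenyl member it is 16.8 kcal/mol; between the two lies a gap of 1.6 kcal/mol, the (methoxycarbonyl)methyl member being the lower. At ωB97M-V/def2-TZVP, the (methoxycarbonyl)methyl member has a barrier of 27.5 kcal/mol and the 2-fluorophenyl member one of 28.1 kcal/mol; at 0.6 kcal/mol apart the two are too close to call. Set against B3LYP-D3(BJ)/def2-SVP, ωB97M-V/def2-TZVP moves the (methoxycarbonyl)methyl member's barrier by +12.3 kcal/mol and the 2-fluorophenyl member's by +11.3 kcal/mol; with its sign, as the 2-fluorophenyl member's barrier less the (methoxycarbonyl)methyl member's, the gap reads +1.6 kcal/mol and then +0.6 kcal/mol: a move of 1.0 kcal/mol. With 166 pairs of 154 reactions of this class counted, by size, the median move is 10.8 kcal/mol for a barrier and 0.4 kcal/mol for a gap, and eight gaps of ten move by 0.7 kcal/mol or less; among the 95 pairs with a called gap at B3LYP-D3(BJ)/def2-SVP the order is the same at ωB97M-V/def2-TZVP for 77, the other way round for none and too close to call for 18; this pair is one of those counted. As for a further pair of this class, carry the gap over from B3LYP-D3(BJ)/def2-SVP to ωB97M-V/def2-TZVP unchanged and allow 0.7 kcal/mol, which covers eight cases of ten; against a gap's 0.4 kcal/mol, a barrier's own median move is 10.8 kcal/mol: twice as much or more; these numbers are on the change of level alone, not on how true either level is. For this pair the gap's move is 1.0 kcal/mol: beyond the 0.7 kcal/mol that covers eight cases of ten; the pair's order, called at B3LYP-D3(BJ)/def2-SVP, comes too close to call at ωB97M-V/def2-TZVP.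

How often such an estimate holds was counted on some computed cases of the class; for further cases it may hold less often.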